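`C[C:6](N)=[CH2:9].C[NH:5][CH:2]=O`

Four atoms carry the whole change: C2, C9, C6 and N5, which close a ring of four at the saddle point. The partners are `C[C:6](N)=[CH2:9]` and `C[NH:5][CH:2]=O`, and the step as a whole is `C[C:6](N)=[CH2:9].C[NH:5][CH:2]=O>>C[C@:6](N)([CH2:9][CH:2]=O)[NH:5]C`.

What can be read from the drawing alone? In the formamide, N5 is bonded to the formyl carbon C2. In the enamine, C6 bears a methyl group and an amino group and is doubly bonded to the methylene carbon C9. In the product `C[C@:6](N)([CH2:9][CH:2]=O)[NH:5]C`, the formyl group sits on C9 and the methylamino group on C6. The bond N5-C2 breaks. The bond C2-C9 forms, and the bond N5-C6 forms. The bond C6-C9 drops to a single bond. The amide is thus split across the double bond of the enamine, one fragment going to each carbon.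

What has to be known before a barrier means anything? One has to know where the geometries come from, in what kind of energy the number is given, and from which zero it is counted. The saddle point and the minima on both sides were optimised at B3LYP-D3(BJ)/def2-SVP; every other level named below is a single point on those structures. For the rest, energies are given in electronic energy at B3LYP-D3(BJ)/def2-SVP in the gas phase, unless something else is named, and a barrier is counted from the separated molecules.

How much does the number move when only the level changes? That is asked three times over, taking the levels one by one.

What happens when the other small-basis level takes the place of the geometry's own? In the calculation, going from B3LYP-D3(BJ)/def2-SVP to B3LYP/def2-SVP//B3LYP-D3(BJ)/def2-SVP, in electronic energy in the gas phase, raises the barrier, counted from the separated molecules, by 7.0 kcal/mol.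

And with the next level? Here going from B3LYP-D3(BJ)/def2-SVP to M06-2X/def2-TZVP//B3LYP-D3(BJ)/def2-SVP, in electronic energy in the gas phase, raises the barrier, counted from the separated molecules, by 4.2 kcal/mol.

And with the last one? For this saddle point, going from B3LYP-D3(BJ)/def2-SVP to ωB97M-V/def2-TZVP//B3LYP-D3(BJ)/def2-SVP, in electronic energy in the gas phase, raises the barrier, counted from the separated molecules, by 2.7 kcal/mol.

Shifts are differences, and a sceptic also wants the heights they connect. How high is the climb to the four-membered saddle point at each level, in that order? The computed answer is that on the geometries optimised at B3LYP-D3(BJ)/def2-SVP, the saddle point's and those of the minima on both sides, the barrier in electronic energy above the separated molecules in the gas phase comes to 40.7 kcal/mol at B3LYP-D3(BJ)/def2-SVP, 47.7 kcal/mol at B3LYP/def2-SVP, 44.9 kcal/mol at M06-2X/def2-TZVP and 43.4 kcal/mol at ωB97M-V/def2-TZVP.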